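`C[Si](C)(C)[C:4]1=[C:1](C)[CH2:6][S@@:8](=O)[O:5][CH2:3]1`

Notes for later, on this ring. The trimethylsilyl group sits on C4 and the methyl group on C1, and those two carbons share the ring double bond. C6 is a methylene between C1 and S8. C3 is a methylene between C4 and O5. S8 carries a second oxygen outside the ring, doubly bonded. The ring holds six atoms: C4, C1, C6, S8, O5 and C3.

The step as drawn: `C[Si](C)(C)[C:4]1=[C:1](C)[CH2:6][S@@:8](=O)[O:5][CH2:3]1>>C[Si](C)(C)[C:4]([C:1](C)=[CH2:6])=[CH2:3].O=[S:8]=[O:5]`.

As drawn, from left to right, this step is a retro-hetero-Diels-Alder loss of sulfur dioxide from a sultine to a diene.

Reading the two sides: C6-S8 and C3-O5 break. C6-C1 and C4-C3 each rise to a double bond, C1-C4 drops to a single bond, and O5-S8 gains double-bond character. The transition state is endo, and the reacting atoms form a ring of six there.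

How high should this be, looking at structures alone? The forecaster reasoned that rings of this type should be fragile and lose sulfur dioxide on mild warming. It reasoned that the silyl group on C4 should stabilize the developing allylic character at that carbon. The forecaster concluded that the barrier should be one that mild warming could pass. For the end of the step, the forecaster judged that trading two sigma bonds for one carbon-carbon pi bond and a strengthened sulfur-oxygen bond would leave the products above the reactant.

Convention for these notes: unless something else is named, an energy here is an electronic energy at ωB97M-V/def2-TZVP on geometries from B3LYP-D3(BJ)/def2-SVP in the gas phase and a barrier is counted from the reactant at its lowest located minimum.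

On that footing the calculation gives a 21.4 kcal/mol barrier above the reactant at its lowest located minimum, in electronic energy at ωB97M-V/def2-TZVP//B3LYP-D3(BJ)/def2-SVP in the gas phase. The blind forecast of 24.0 kcal/mol for the barrier in electronic energy above the reactant at its lowest located minimum at ωB97M-V/def2-TZVP//B3LYP-D3(BJ)/def2-SVP in the gas phase lies 2.6 kcal/mol over the calculated value.

Now down the kinds of energy, one at a time, all for the same saddle point. Zero-point energy is the vibrational energy that a molecule keeps even in its lowest vibrational state. Counting it leaves a 19.9 kcal/mol barrier above the reactant at its lowest located minimum, in electronic energy with zero-point energy at ωB97M-V/def2-TZVP//B3LYP-D3(BJ)/def2-SVP in the gas phase. Next in the row stands a 19.8 kcal/mol barrier above the reactant at its lowest located minimum, in enthalpy at ωB97M-V/def2-TZVP//B3LYP-D3(BJ)/def2-SVP in the gas phase. Moving on to free energy, the entry is a 20.4 kcal/mol barrier above the reactant at its lowest located minimum, in free energy (harmonic, 1 atm) at ωB97M-V/def2-TZVP//B3LYP-D3(BJ)/def2-SVP in the gas phase. Treating the low modes differently yields a 20.1 kcal/mol barrier above the reactant at its lowest located minimum, in free energy (low modes after Grimme, 1 atm) at ωB97M-V/def2-TZVP//B3LYP-D3(BJ)/def2-SVP in the gas phase. The final switch is the standard state, which gives a 20.4 kcal/mol barrier above the reactant at its lowest located minimum, in free energy (harmonic, 1 M) at ωB97M-V/def2-TZVP//B3LYP-D3(BJ)/def2-SVP in the gas phase. With the low modes treated as before, that switch gives a 20.1 kcal/mol barrier above the reactant at its lowest located minimum, in free energy (low modes after Grimme, 1 M) at ωB97M-V/def2-TZVP//B3LYP-D3(BJ)/def2-SVP in the gas phase.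

Where does the count start? Up to here the zero has been the reactant at its lowest located minimum. The minimum at the reactant end of the path is a starting point of its own, and from there we get a 19.5 kcal/mol barrier above the minimum at the reactant end of the path, in electronic energy at ωB97M-V/def2-TZVP//B3LYP-D3(BJ)/def2-SVP in the gas phase.

Now where the step leads. The path ends at a 4.3 kcal/mol reaction energy between the minima at the two ends of the path, in electronic energy at ωB97M-V/def2-TZVP//B3LYP-D3(BJ)/def2-SVP in the gas phase. The geometry method has a 4.8 kcal/mol reaction energy between the minima at the two ends of the path, in electronic energy at B3LYP-D3(BJ)/def2-SVP in the gas phase. Full separation gives an 11.0 kcal/mol reaction energy between the separate, relaxed molecules of the two sides, in electronic energy at ωB97M-V/def2-TZVP//B3LYP-D3(BJ)/def2-SVP in the gas phase. The blind forecast of 8.0 kcal/mol for the reaction energy in electronic energy between the separate, relaxed molecules of the two sides at ωB97M-V/def2-TZVP//B3LYP-D3(BJ)/def2-SVP in the gas phase lies 3.0 kcal/mol under the calculated value.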